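In `C[C:1]1(C)[CH:4]=[CH:8][C:3](C2CC2)=[CH:5][S:6]1>>C[C:1](C)=[CH:4]/[CH:8]=[C:3](/C1CC1)[CH:5]=[S:6]`, which bonds between the labelled atoms are made and broken, and what barrier do two calculations on one set of geometries give for this step? The bond to break is S6-C1; S6-C5, C1-C4 and C8-C3 each rise to a double bond, and C4-C8 and C3-C5 each drop to a single bond. As drawn, from left to right, this step is a six-electron ring opening of a 2H-thiopyran, in which the bond from sulfur to the saturated ring carbon breaks, to an open-chain thiocarbonyl compound with a cis middle double bond. The reactant is a six-membered ring of S6, C1, C4, C8, C3 and C5, with sulfur as its one heteroatom. C1 is the saturated ring carbon: it carries two methyl groups and is bonded to S6 and C4. C4, C8 and C5 each bear one hydrogen, and C3 carries the cyclopropyl group. In the product the ring is gone: S6 is a terminal thiocarbonyl sulfur bonded to C5 alone, and C1 is a chain end bearing the two methyl groups. The geometries come from B3LYP-D3(BJ)/def2-SVP; the barriers, electronic energies in the gas phase, count from the reactant at its lowest located minimum. 31.3 kcal/mol at M06-2X/def2-TZVP, 32.9 kcal/mol at ωB97M-V/def2-TZVP: this step's barrier moves by +1.6 kcal/mol between the two. Eight of ten of the 290 steps of its class computed alike show a move between +0.8 kcal/mol and +1.4 kcal/mol, with a median of +1.2 kcal/mol: this step lies over the upper end of that span. Add the class's median to a barrier at M06-2X/def2-TZVP: in eight of ten or more of these steps the sum lay within 0.4 kcal/mol of the barrier at ωB97M-V/def2-TZVP; on a next step of the class allow for as much. By themselves this step's two barriers differ by 1.6 kcal/mol; the class's median added gives a sum of 32.5 kcal/mol, 0.4 kcal/mol away: within the allowance; that allowance is the span's longer side from the median: a step can lie beyond the end nearer the median and within the allowance. This step belongs to the 290 steps counted.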